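`N#CC[CH:6]=[CH2:8].C[C:4](=[O:10])[O:7][OH:9]`

Straight off the drawing: a methylene carrying the cyano group sits on C6 of the alkene, C8 is a terminal methylene end, and the peracid has a methyl group on C4: `N#CC[CH:6]=[CH2:8].C[C:4](=[O:10])[O:7][OH:9]>>N#CC[C@@H:6]1[CH2:8][O:9]1.C[C:4]([OH:10])=[O:7]`.

As drawn, from left to right, this step is an epoxidation of an alkene by a peracid (the Prilezhaev reaction).

On the left, `[CH2:8]=[CH:6]CC#N` is allyl cyanide, with its double bond between C6 and C8. Beside it, `C[C:4](=[O:10])[O:7][OH:9]` is peracetic acid: C4 has a double bond to O10 and a single bond to O7, and the chain runs on through O7 and O9 to H9. On the right, `N#CC[C@@H]1CO1` is an epoxide, a three-membered ring of two carbons and one oxygen. Beside it, `CC(=O)O` is acetic acid.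

New on the product side are C8-O9 and C6-O9, which close the ring on O9, and H9-O10. Gone are O9-O7 and O9-H9: O9 passes from O7 to the two alkene carbons, and H9 passes from O9 to O10. C8-C6 drops to a single bond. In acetic acid, O7-C4 rises to a double bond and C4-O10 drops to a single bond. In the epoxide, C6 is drawn as a stereocentre.

Only the level of the energy changes: the geometries are those of B3LYP-D3(BJ)/def2-SVP; the energies are electronic, in the gas phase; by reaction energy is meant the difference between the separate, relaxed molecules of the two sides.

At M06-2X/def2-TZVP this step's reaction energy is -52.4 kcal/mol; at ωB97M-V/def2-TZVP it is -48.9 kcal/mol: the reaction energy shifts by +3.5 kcal/mol.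

Over 503 counted steps of this class, the shift has a median of +3.1 kcal/mol, eight of ten from +2.5 kcal/mol to +3.8 kcal/mol; this step, one of those counted, lies inside that span.

With a further step of this class in hand, the reaction energy at ωB97M-V/def2-TZVP is estimated as the one at M06-2X/def2-TZVP plus 3.1 kcal/mol; the margin is 0.7 kcal/mol, as far as that span reaches from the median; the margin tells how well the one level can stand in for the other in this class, not how accurate either is.

For this step the rule yields -52.4 kcal/mol plus 3.1 kcal/mol, that is -49.3 kcal/mol, where ωB97M-V/def2-TZVP gives -48.9 kcal/mol, a gap of 0.4 kcal/mol, inside the margin.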